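Notes to self on the fragmentation of `C/[C-:9]=[NH+:2]/[NH:6][NH2:1]`. The bonds that change as drawn: C9-H1 forms, N1-H1 breaks, N2-N6 breaks. With labels the whole thing is `C/[C-:9]=[NH+:2]/[NH:6][NH2:1]>>[H]/[N:2]=[CH:9]\C.[H]/[N:1]=[N:6]\[H]`.

Reading the reactant `C/[C-:9]=[NH+:2]/[NH:6][NH2:1]`: C9 carries the methyl group and a formal negative charge and is double-bonded to N2, which carries the formal positive charge and one hydrogen. N2 is bonded to N6, N6 to N1, and H1 is one of the hydrogens on the terminal N1. The chain C9, N2, N6, N1, H1 is five atoms long, so moving H1 from N1 to C9 closes a ring of five atoms at the transition state. On the product side, C9 and N2 end up in the imine `[H]/[N:2]=[CH:9]\C`, with H1 now on carbon and the formal charges gone. N6 and N1 leave as `[H]/[N:1]=[N:6]\[H]`, where N1-N6 rises to a double bond.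

Questions to answer while walking along the path. Where in the stretch of bond changes does the transition state lie? At that point, how far has each of the three bonds come relative to the others? Does the path run in one stage or several? How high is the barrier?

Conventions, said once: by bond order is meant the Wiberg bond order in the IAO basis, by charge the IAO charge. And unless something else is named, an energy here is an electronic energy at B3LYP-D3(BJ)/def2-SVP in the gas phase, and a barrier is counted from the minimum at the reactant end of the path.

Start at the reactant end and look at how distant H1 is from C9 while it is still attached to N1, and at the length of the link between the two fragments: the calculation gives that at 2% of the stretch of the path in which the bonds change the electronic energy at B3LYP-D3(BJ)/def2-SVP in the gas phase is 6.6 kcal/mol above the minimum at the reactant end of the path, with C9-H1 at 2.41 Å (bond order 0.03), N1-H1 at 1.02 Å (0.89), N2-N6 at 1.56 Å (0.83).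

Next, the location of the saddle point. According to the calculation, the transition state comes at 47% of the stretch of the path in which the bonds change, and judged by how far the bond changes have come, the transition state is early.

Now the relative progress of the bonds there. For the hydrogen transfer, N1-H1 and C9-H1 are about equally far along at the transition state. For the nitrogen-nitrogen link against the hydrogen's old bond, at the transition state, N2-N6 is further along than N1-H1. Against the hydrogen's new bond, at the transition state, C9-H1 is less advanced than N2-N6. As for the overall shape, the path has a single stage.

The height of the saddle point: the calculation gives a barrier of 16.5 kcal/mol in electronic energy above the minimum at the reactant end of the path at B3LYP-D3(BJ)/def2-SVP in the gas phase. On the same geometries the second method gives a barrier of 23.2 kcal/mol in electronic energy above the minimum at the reactant end of the path at ωB97M-V/def2-TZVP//B3LYP-D3(BJ)/def2-SVP in the gas phase.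

Past the saddle point, the things to check are where H1 now sits between N1 and C9 and what remains between N2 and N6: the calculation finds that at 74% of the stretch of the path in which the bonds change the electronic energy at B3LYP-D3(BJ)/def2-SVP in the gas phase is -6.9 kcal/mol above the minimum at the reactant end of the path, with C9-H1 at 1.11 Å (bond order 0.84), N1-H1 at 1.80 Å (0.08), N2-N6 at 2.09 Å (0.18).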